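The forecaster saw the drawn structures and the bonds that change, and it saw no energy and no distance from the calculation. The step as drawn is `FC(F)(CO[C@]([C@H](NC1=CC(=O)C(NC(=O)C)=CC1=O)CCSC)([O-:5])[NH2+:8]CCC)F.[nH:7]1cccc[c:4]1=[O:9]>>C1C(C(N[C@H](CCSC)[C@]([NH:8]CCC)([OH:5])OCC(F)(F)F)=CC(=O)C=1NC(=O)C)=O.c1c[n:7][c:4]([OH:9])cc1`. The step is a proton relay via 2-pyridone that turns a zwitterionic tetrahedral adduct into the neutral one.

What can be read from the drawing? In the substrate N8 bears a positive charge, O5 bears a negative charge, and both sit on the same carbon. The pyridone carries H7 on N7 and has O9 on C4. Two bonds form, O5-H7 and H8-O9, and two break, N8-H8 and N7-H7. O9-C4 is drawn double in the pyridone and becomes a single bond in the ring product.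

How high should the barrier be? The forecaster reasoned that the adjacent charges should make the reactant very high in energy. It reasoned that neutralising them should release considerable energy. It expected the protons mainly to shift between atoms that sit close together in the reactant. It concluded that these points should keep the barrier down.

Which proton should mark the top of the barrier? The forecaster reasoned that O5 should be the strongest base present and should take H7 first. It thought that this would make O9 much more basic and that O9 would then pull H8 from N8. It expected the highest point to come with H8 in flight. It also expected a downhill step to leave H8 slightly closer to N8 than to O9 at that point, with N8-H8 stretched and H8-O9 a little longer.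

What does the calculation find? Barriers start from the reactant-side minimum, as gas-phase electronic energy, unless noted; at the start of the path the molecules lie together as one complex. The origin of energies and coordinates is the neural network potential OrbMol v2.

How large is the barrier? The computation finds a 5.2 kcal/mol barrier, and the blind guess of 3.0 kcal/mol for the barrier turned out 2.2 kcal/mol too low. The step as a whole comes with a reaction energy of -3.8 kcal/mol, from the first minimum to the last, where the products stay together as one complex. The barrier rests on one initial conformer.

Where do the protons stand in each structure? The reactant has an N8-H8 separation of 1.05 Å in the path's first minimum and an N7-H7 distance of 1.05 Å in the path's first minimum. The product has O5-H7 at 0.99 Å at the end of the path and an H8-O9 distance of 0.99 Å at the end of the path. For H7, the saddle point has an N7-H7 length of 1.35 Å in the transition structure and an O5-H7 distance of 1.15 Å in the transition state.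

GFN2-xTB supplied the Wiberg bond orders. How far have the bonds of H7 changed at the transition state? That structure shows N7-H7 with a bond order of 0.37 in the transition structure and O5-H7 with a bond order of 0.50. Beside them stands O9-C4 with a bond order of 1.32.

What of H8? Its two bonds show N8-H8 with a bond order of 0.59 and H8-O9 with a bond order of 0.29. In length, the side of N8 comes to an N8-H8 distance of 1.16 Å in the transition structure, and the guess of 1.21 Å for N8-H8 turned out 0.05 Å too long. The side of O9 shows H8-O9 at 1.36 Å in the transition state. The forecast of 1.30 Å for H8-O9 ended up 0.06 Å too short. The potential approximates ωB97M-V/def2-TZVPD. To match DFT on similar steps, the energy of the saddle point was lowered by three tenths of a kcal/mol.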